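What does this step do to the bonds of the amidine, and what sits at its reacting atoms? The reactant `C[C:6](=O)[N:8](C)/[CH:5]=[N:2]/C1CCC1` carries an acetyl group and a methyl group on N8 and a cyclobutyl group on N2, with the methine carbon C5 between the two nitrogens. The product `C[C:6](=O)[N:2](C1CCC1)/[CH:5]=[N:8]/C` carries the acetyl group and the cyclobutyl group on N2 and the methyl group on N8. The step drawn here, read from left to right, is a 1,3-shift of an acyl group between the two nitrogens of an amidine. The reacting carbon C6 is the carbonyl carbon of the acetyl group. C6-N2 forms and C6-N8 breaks. In the reactant, N8 has three neighbours, all joined by single bonds: C6, C5 and the methyl carbon. N2 has two neighbours there: C5 by a double bond and the cyclobutyl ring by a single bond. On the product side the two nitrogens exchange these bonding patterns: N8-C5 rises to a double bond, and C5-N2 drops to a single bond. Barriers are told in electronic energy, at B3LYP-D3(BJ)/def2-SVP; every barrier is taken from the reactant at its lowest located minimum; a solvent model enters by single points alone, on the geometries optimised in the gas phase. In the gas phase this step's barrier is 40.3 kcal/mol; in a conductor-like polarizable continuum model of toluene it is 39.3 kcal/mol; that makes a shift of -1.0 kcal/mol. In the class as counted, 86 steps, eight of ten shifts lie from -2.0 kcal/mol to -0.4 kcal/mol, around a median of -1.1 kcal/mol; this step belongs to those counted and lies within that span. If a further step of this class is in question, the barrier in the gas phase less 1.1 kcal/mol serves as the estimate of the one in the conductor-like model of toluene; the margin that goes with the estimate is 0.9 kcal/mol, the span's greatest distance from the median; the margin speaks of the shift alone and leaves open whether the continuum model is right; the margin of this class is larger than half of its median shift (0.9 kcal/mol against 1.1 kcal/mol): in eight of ten counted steps the barrier shifts the same way, by -2.0 kcal/mol at one end and -0.4 kcal/mol at the other. For the step at hand, 40.3 kcal/mol less 1.1 kcal/mol gives 39.2 kcal/mol, beside 39.3 kcal/mol computed in the conductor-like model of toluene, and that leaves 0.1 kcal/mol, inside the margin; had nothing been taken off, 1.0 kcal/mol would lie between the two.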